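A: In `C/[N:9]=[CH:5]/[CH:8]=[CH:4]\[O:6][C:3](=O)C1CC1>>C[N:9](/[CH:5]=[CH:8]\[CH:4]=[O:6])[C:3](=O)C1CC1`, the left side has N9 carrying a methyl group and double-bonded to C5. C3 is the carbonyl carbon of an ester, carries a cyclopropyl group, and is bonded to O6. O6 is bonded to C4, and C8 links C4 to C5.

B: What must change?

A: N9-C3 forms and O6-C3 breaks. C5-C8 and C4-O6 each rise to a double bond, while N9-C5 and C8-C4 each drop to a single bond. As drawn, from left to right, this step is a 1,5-shift of an acyl group from oxygen to nitrogen.

B: What would the structures alone say about the barrier?

A: The forecaster reasoned that a simple imine nitrogen is only a moderate nucleophile and that the ester carbonyl is weakly activated. The forecaster argued that the azadiene would have to pucker out of planar conjugation to bring N9 onto C3. The forecaster expected charge separation to develop with nothing around to stabilise it.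

B: And the energy of the reaction?

A: The forecaster reasoned that trading an ester for an amide should pay. The forecaster thought that trading the enol carbon-carbon double bond for an aldehyde carbon-oxygen double bond should pay too. The forecaster concluded that the balance would lie on the product side.

B: And the calculation?

A: Energies are given in electronic energy at ωB97M-V/def2-TZVP//B3LYP-D3(BJ)/def2-SVP in the gas phase, unless something else is named, and a barrier is counted from the reactant at its lowest located minimum. It gives a barrier of 14.3 kcal/mol in electronic energy above the reactant at its lowest located minimum at ωB97M-V/def2-TZVP//B3LYP-D3(BJ)/def2-SVP in the gas phase. The blind forecast of 31.0 kcal/mol for the barrier in electronic energy above the reactant at its lowest located minimum at ωB97M-V/def2-TZVP//B3LYP-D3(BJ)/def2-SVP in the gas phase lies 16.7 kcal/mol over the calculated value.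

B: What does the zero-point term do?

A: Next comes a barrier of 14.1 kcal/mol in electronic energy with zero-point energy above the reactant at its lowest located minimum at ωB97M-V/def2-TZVP//B3LYP-D3(BJ)/def2-SVP in the gas phase.

B: And the thermal terms?

A: That step gives a barrier of 13.4 kcal/mol in enthalpy above the reactant at its lowest located minimum at ωB97M-V/def2-TZVP//B3LYP-D3(BJ)/def2-SVP in the gas phase.

B: What is the free energy of activation?

A: It is the gap between the saddle point and the reactant that enters a rate expression at a given temperature and standard state. The calculation reports a barrier of 16.1 kcal/mol in free energy (harmonic, 1 atm) above the reactant at its lowest located minimum at ωB97M-V/def2-TZVP//B3LYP-D3(BJ)/def2-SVP in the gas phase.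

B: And the low modes, with the other standard state?

A: Those give a barrier of 15.5 kcal/mol in free energy (low modes after Grimme, 1 M) above the reactant at its lowest located minimum at ωB97M-V/def2-TZVP//B3LYP-D3(BJ)/def2-SVP in the gas phase.

B: What do other levels give on the same geometries?

A: Keeping the structures of the saddle point and of the minima on both sides as B3LYP-D3(BJ)/def2-SVP gave them, the barrier in electronic energy above the reactant at its lowest located minimum in the gas phase is 12.3 kcal/mol at B3LYP-D3(BJ)/def2-SVP, 17.4 kcal/mol at B3LYP/6-31G(d), 13.1 kcal/mol at PBE0-D3(BJ)/def2-TZVP, 12.5 kcal/mol at ωB97X-D/def2-SVP and 14.3 kcal/mol at ωB97M-V/def2-TZVP. In electronic energy in the gas phase, the change from B3LYP-D3(BJ)/def2-SVP to B3LYP/6-31G(d)//B3LYP-D3(BJ)/def2-SVP raises the barrier, counted from the reactant at its lowest located minimum, by 5.1 kcal/mol.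

B: And a continuum around the molecule?

A: Going from the gas phase to the SMD (solvation model based on density) continuum model of acetonitrile at B3LYP-D3(BJ)/def2-SVP, in electronic energy, lowers the barrier, counted from the reactant at its lowest located minimum, by 2.0 kcal/mol. Beside it, going from the gas phase to the SMD (solvation model based on density) continuum model of toluene at B3LYP-D3(BJ)/def2-SVP, in electronic energy, lowers the barrier, counted from the reactant at its lowest located minimum, by 1.3 kcal/mol.

B: Where does the step lead?

A: The step has a -5.0 kcal/mol reaction energy in electronic energy between the minima at the two ends of the path at ωB97M-V/def2-TZVP//B3LYP-D3(BJ)/def2-SVP in the gas phase. The blind forecast of -10.0 kcal/mol for the reaction energy in electronic energy between the separate, relaxed molecules of the two sides at ωB97M-V/def2-TZVP//B3LYP-D3(BJ)/def2-SVP in the gas phase lies 4.3 kcal/mol under the calculated value.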